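`C[C:9]([CH:8]=[CH2:1])=[CH2:2].O=C1C=C(Br)C(=O)[CH:3]=[CH:4]1>>C[C:9]1=[CH:8][CH2:1][C@@H:4]2C(=O)C=C(Br)C(=O)[C@@H:3]2[CH2:2]1`

`Cl[C:9]([CH:8]=[CH2:1])=[CH2:2].O=C1C=C(Br)C(=O)[CH:3]=[CH:4]1>>O=C1C=C(Br)C(=O)[C@@H:3]2[CH2:2][C:9](Cl)=[CH:8][CH2:1][C@H:4]12`

Each of the two reactions drawn here, read from left to right, is a Diels-Alder reaction.

The methyl member and the chloro member share one partner, a bromobenzoquinone: a six-membered ring with two carbonyl groups and two carbon-carbon double bonds, one bearing the bromine, the other being C4-C3, with a hydrogen on each carbon. They also share the carbon chain of the diene, C1, C8, C9 and C2, with double bonds at C1-C8 and C9-C2. In the methyl member this diene is isoprene, in the chloro member chloroprene. Two bonds form in each reaction, C1-C4 and C2-C3, joining the two end carbons of the diene to the unbrominated double bond of the quinone. In the same step C1-C8, C9-C2 and C4-C3 each drop to a single bond, and C8-C9 rises to a double bond. The one group changed is the substituent on C9: a methyl group in the methyl member, a chlorine atom in the chloro member. C9 is an inner carbon of the diene and receives neither new bond; it is bonded directly to C2, which does. Each product has a new six-membered ring of C1, C8, C9, C2, C3 and C4, fused at C4-C3 to the former quinone ring, which keeps its two carbonyl groups and its bromine-bearing double bond.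

The geometries come from B3LYP-D3(BJ)/def2-SVP for both kinds of energy, the harmonic frequencies from the same level; both members' barriers are counted from the separated molecules; two barriers that lie 1.0 kcal/mol or less apart count as too close to call; every barrier below is computed at B3LYP-D3(BJ)/def2-SVP in the gas phase; the free energies are for 298.15 K, each molecule taken as an ideal gas at 1 atm; at the saddle point the two molecules move as one: of two molecules' translation and rotation only one molecule's is left, and the free energy counts that loss where the electronic energy does not. Each member's transition state is the exo one; the endo paths are not compared here.

The barriers in electronic energy are 9.0 kcal/mol for the methyl member and 9.6 kcal/mol for the chloro member, a gap of 0.6 kcal/mol: too close to call.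

In free energy one finds a barrier of 22.9 kcal/mol for the methyl member and of 24.3 kcal/mol for the chloro member: the methyl member has the lower barrier, by 1.4 kcal/mol.

From electronic energy to free energy the methyl member's barrier moves by +13.9 kcal/mol and the chloro member's by +14.7 kcal/mol: the gap (the chloro member's barrier less the methyl member's) goes from +0.6 kcal/mol to +1.4 kcal/mol and so moves by 0.8 kcal/mol.

Taking the counted pairs of the class together, 3,505 pairs of 3,749 reactions, a gap moves by 0.3 kcal/mol in the median where a barrier moves by 15.0 kcal/mol (sizes alone), and by 0.7 kcal/mol or less in eight pairs of ten; of the 2,051 pairs whose gap is called in electronic energy, the order in free energy is the same in 1,832, the reverse in 1 and too close to call in 218; this pair is one of those counted.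

As for a further pair of this class, carry the gap over from electronic energy to free energy unchanged and allow 0.7 kcal/mol, which covers eight cases of ten; a barrier by itself moves by 15.0 kcal/mol in the median, at least twice as far as a gap (0.3 kcal/mol); the 0.7 kcal/mol comes from the spread of the gaps' moves and says nothing of the error of the harmonic treatment.

Worked on this pair: a move of 0.8 kcal/mol, beyond the allowance of 0.7 kcal/mol; in electronic energy the two are too close to call; in free energy the methyl member has the lower barrier.

How often such an estimate holds was counted on some computed cases of the class; for further cases it may hold less often.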